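Which bonds have to be made and broken in `O=C1CC[N+:3](=[CH2:2])[N-:4]1.N#CC[CH:9]=[CH2:6]>>N#CC[C@@H:9]1[CH2:2][N:3]2CCC(=O)[N:4]2[CH2:6]1`? C2-C9 forms and N4-C6 forms, and none has to be broken. C2-N3 drops to a single bond, and C9-C6 drops to a single bond. As drawn, from left to right, this step is a 1,3-dipolar cycloaddition of an azomethine imine to an alkene. Now read the structures with me. C2 is a methylene carbon double-bonded to N3, N3 carries the formal positive charge and N4 the formal negative one, and the cyanomethyl group stands on C9. In the product, C2, N3, N4, C6 and C9 make up a new five-membered ring. The transition state has the exo shape, with cyanomethyl as the reference group.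

So you have two open questions. How high is the barrier, and what is the reaction energy? And how far do those numbers differ from one level to another?

The saddle point and the minima on both sides were optimised at B3LYP-D3(BJ)/def2-SVP, and each further level you meet today is a single point on those geometries. The level is B3LYP-D3(BJ)/def2-SVP in the gas phase, the energies are given in electronic energy and a barrier is counted from the separated molecules, unless something else is named. For the level of the geometry itself, the calculation gives a barrier that comes to 5.5 kcal/mol above the separated molecules, in electronic energy at B3LYP-D3(BJ)/def2-SVP in the gas phase. Alongside it stands a reaction energy that comes to -42.9 kcal/mol between the separate, relaxed molecules of the two sides, in electronic energy at B3LYP-D3(BJ)/def2-SVP in the gas phase.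

What does the dispersion term do to that barrier? At B3LYP-D3(BJ)/def2-SVP, in electronic energy, the D3(BJ) dispersion term lowers the barrier, counted from the separated molecules, by 8.3 kcal/mol. Take that term away and you have the single point to start with, which has a barrier that comes to 13.8 kcal/mol above the separated molecules, in electronic energy at B3LYP/def2-SVP//B3LYP-D3(BJ)/def2-SVP in the gas phase. On the two sides of the reaction you then read a reaction energy that comes to -35.9 kcal/mol between the separate, relaxed molecules of the two sides, in electronic energy at B3LYP/def2-SVP//B3LYP-D3(BJ)/def2-SVP in the gas phase.

What about M06-2X/6-311+G(d,p)? There you find a barrier that comes to 8.0 kcal/mol above the separated molecules, in electronic energy at M06-2X/6-311+G(d,p)//B3LYP-D3(BJ)/def2-SVP in the gas phase. Its reaction energy is a reaction energy that comes to -44.9 kcal/mol between the separate, relaxed molecules of the two sides, in electronic energy at M06-2X/6-311+G(d,p)//B3LYP-D3(BJ)/def2-SVP in the gas phase. And the shift? With B3LYP-D3(BJ)/def2-SVP as the reference, M06-2X/6-311+G(d,p)//B3LYP-D3(BJ)/def2-SVP gives a barrier, counted from the separated molecules, that is 2.5 kcal/mol higher, in electronic energy in the gas phase.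

Keep that name and change the basis set: what do you find at M06-2X/def2-TZVP? You find a barrier that comes to 10.5 kcal/mol above the separated molecules, in electronic energy at M06-2X/def2-TZVP//B3LYP-D3(BJ)/def2-SVP in the gas phase. Beside it goes a reaction energy that comes to -42.0 kcal/mol between the separate, relaxed molecules of the two sides, in electronic energy at M06-2X/def2-TZVP//B3LYP-D3(BJ)/def2-SVP in the gas phase. Now the shift once again. With B3LYP-D3(BJ)/def2-SVP as the reference, M06-2X/def2-TZVP//B3LYP-D3(BJ)/def2-SVP gives a barrier, counted from the separated molecules, that is 5.0 kcal/mol higher, in electronic energy in the gas phase.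

Turn now to the last name on your list, and take the same two basis sets in the same order. What does ωB97X-D/6-311+G(d,p) have for you? It has a barrier that comes to 9.1 kcal/mol above the separated molecules, in electronic energy at ωB97X-D/6-311+G(d,p)//B3LYP-D3(BJ)/def2-SVP in the gas phase. Write next to it a reaction energy that comes to -46.2 kcal/mol between the separate, relaxed molecules of the two sides, in electronic energy at ωB97X-D/6-311+G(d,p)//B3LYP-D3(BJ)/def2-SVP in the gas phase. How large is the shift? With B3LYP-D3(BJ)/def2-SVP as the reference, ωB97X-D/6-311+G(d,p)//B3LYP-D3(BJ)/def2-SVP gives a barrier, counted from the separated molecules, that is 3.6 kcal/mol higher, in electronic energy in the gas phase.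

One level remains, ωB97X-D/def2-TZVP. Note down a barrier that comes to 11.4 kcal/mol above the separated molecules, in electronic energy at ωB97X-D/def2-TZVP//B3LYP-D3(BJ)/def2-SVP in the gas phase. The reaction energy to go with it is a reaction energy that comes to -43.7 kcal/mol between the separate, relaxed molecules of the two sides, in electronic energy at ωB97X-D/def2-TZVP//B3LYP-D3(BJ)/def2-SVP in the gas phase. And the shift for this last one? With B3LYP-D3(BJ)/def2-SVP as the reference, ωB97X-D/def2-TZVP//B3LYP-D3(BJ)/def2-SVP gives a barrier, counted from the separated molecules, that is 5.9 kcal/mol higher, in electronic energy in the gas phase.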